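Here is the step as drawn: `C/[CH:9]=[N+:7](/C)[O-:5].N#CC[N:3]=[CH2:8]>>C[C@@H:9]1[N:7](C)[O:5][CH2:8][N:3]1CC#N`. What sits on the reacting atoms? In the left-hand molecule, C9 carries a methyl group and one hydrogen and is double-bonded to N7. N7 carries a methyl group and O5, with a formal plus charge on N7 and a formal minus charge on O5. In the right-hand molecule, C8 is a methylene end, double-bonded to N3, and N3 carries the cyanomethyl group. The step drawn here, read from left to right, is a 1,3-dipolar cycloaddition of a nitrone to an imine.

Which bonds change between these atoms? Two bonds form: C9-N3 is a new bond between the carbon end of the nitrone and the nitrogen of the imine, and O5-C8 is a new bond between the oxygen of the nitrone and the methylene carbon of the imine. C9-N7 drops to a single bond, and N3-C8 drops to a single bond. And what is new in the product, `C[C@H:9]1[N:3](CC#N)[CH2:8][O:5][N:7]1C`? It has a five-membered ring of C9, N7, O5, C8 and N3, and both formal charges are gone. C9 now bears N3 and is a stereocentre as drawn, and C8 now bears O5.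

Both barriers count from the separated molecules, at B3LYP-D3(BJ)/def2-SVP in the gas phase, with geometries and harmonic frequencies of that level; in this class two molecules meet at the saddle point. The energy that vibrations keep at absolute zero, the zero-point energy, differs between starting point and saddle point: that difference is added to the electronic barrier. The electronic barrier of this step, 3.6 kcal/mol, becomes 5.8 kcal/mol with zero-point energy: the correction amounts to +2.2 kcal/mol. 64 steps of the class are counted: their median correction is +2.0 kcal/mol, and four of five run from +1.6 kcal/mol to +2.2 kcal/mol; this step's correction lies at the upper end of that range. On a further step of the class add 2.0 kcal/mol to the electronic barrier and keep a margin of 0.4 kcal/mol: that held in at least four of five counted steps. Here: 3.6 kcal/mol plus 2.0 kcal/mol makes 5.6 kcal/mol, against 5.8 kcal/mol computed: 0.2 kcal/mol apart, inside the margin.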